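Student: How do I read this step from its structures, and what barrier belongs to it?

Tutor: Start from the groups on the reacting atoms, in the drawing `C/[N:3]=[CH:1]/[O:4][C:2](=O)c1ccco1>>C[N:3]([CH:1]=[O:4])[C:2](=O)c1ccco1`. As drawn, from left to right, this step is a Mumm rearrangement. In the reactant, N3 carries a methyl group and is double-bonded to C1. C1 carries one hydrogen, and its remaining neighbour is O4. O4 links C1 to C2, a carbonyl carbon whose other substituent is a furan ring, attached through the ring carbon next to the ring oxygen. N3 and C2 share no bond here; C1 and O4 stand between them. In the step, N3-C2 forms and O4-C2 breaks: C2 passes from O4 to N3, taking its carbonyl oxygen and the furan ring along. C1-N3 drops to a single bond, and C1-O4 rises to a double bond. The product has three carbon substituents on N3: the methyl group, C1 and C2. C1, with O4 and its hydrogen, is a formyl group, and the two carbonyl groups on one nitrogen make the product an imide. No structure was relaxed in a solvent model: each such model acts on the gas-phase geometries as they are; as its zero a barrier has the reactant at its lowest located minimum; all barriers rest on electronic energies from B3LYP-D3(BJ)/def2-SVP. For this step a barrier of 21.4 kcal/mol in a conductor-like polarizable continuum model of acetonitrile stands beside one of 20.8 kcal/mol in the SMD (solvation model based on density) continuum model of acetonitrile, and the shift is -0.6 kcal/mol. Across the 155 steps counted in this class, a median shift of -0.5 kcal/mol is found, and a span of -0.8 kcal/mol to -0.3 kcal/mol for eight of ten; this step is one of the counted; it lies within that span. Should a further step of the class come up, to get the barrier in the SMD model of acetonitrile, take 0.5 kcal/mol off the one in the conductor-like model of acetonitrile; the margin on that is 0.3 kcal/mol (so far does the span reach from its median); no error of a continuum model is in that margin, only the spread of the shift; at 0.3 kcal/mol the margin is over half of the median's 0.5 kcal/mol: the rule says which way the barrier shifts rather than how far. On the present step 21.4 kcal/mol less 0.5 kcal/mol comes out at 20.9 kcal/mol, beside 20.8 kcal/mol computed in the SMD model of acetonitrile, so that 0.1 kcal/mol lies between the two, inside the margin; had nothing been taken off, 0.6 kcal/mol would lie between the two.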